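Which new carbon-carbon bond is the shorter one at the transition state of this step? You have the reaction in front of you: `c12c(C(=O)/[CH:5]=[CH:6]/c3c(cccc3)F)ccn1cc(nc2)-c1ccccc1.[CH:1]1=[CH:2][CH:8]=[CH:3]C1>>c1(-c2ccccc2)ncc2n(c1)ccc2C(=O)[C@@H:5]1[C@@H:3]2[CH:8]=[CH:2][C@@H:1](C2)[C@H:6]1c1ccccc1F`.

This is a Diels-Alder reaction.

Read the labels with me. What has to form? C6-C1 forms, and C5-C3 forms. What happens to the double bonds you see on the left? C5-C6 drops to a single bond, and in the cyclopentadiene C1-C2 and C8-C3 each drop to a single bond, while C2-C8 becomes double. Now look at the neighbours. C5 carries the ketone carbonyl, and the far side of that carbonyl is a fused bicyclic ring system with a phenyl group of its own. C6 carries a phenyl ring with a fluorine beside its point of attachment. On the other partner, C1 and C3 are both joined to the ring's methylene carbon. So the alkene has two different ends, and the diene has two matching ends. Do the new bonds at C5 and C6 have equal lengths at the saddle point? Which partner gives electrons? The neural network potential OrbMol v2 gave the energies and structures. The potential approximates ωB97M-V with def2-TZVPD. Energies and geometries both carry a correction from a small network taught on similar steps at the potential's target DFT level.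

Go to the transition state and take the lengths. C5-C3 in the transition state, 2.29 Å, is longer than C6-C1, 2.12 Å. Bond orders (Wiberg) and charges are from GFN2-xTB. How far have these bonds changed? The saddle point shows a bond order of 0.36 for C6-C1 in the transition structure and a bond order of 0.28 for C5-C3. And the old double bonds? There you read a bond order of 1.41 for C5-C6, a bond order of 1.44 for C1-C2 and a bond order of 1.48 for C8-C3. What about the bond between the two inner carbons of the cyclopentadiene? The same structure has a bond order of 1.40 for C2-C8.

Now the electrons. The cyclopentadiene has given up electron density at the transition state. On the other side, the substrate has taken up electron density at the saddle point.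

How high does the barrier lie? Note that gas-phase electronic energy is meant, measured from the separate molecules. The calculation finds a 13.2 kcal/mol barrier. And the two sides of the equation? For these you have an energy change of -25.3 kcal/mol, between the separate, relaxed molecules of both sides. The barrier is that of one starting conformer. The carbonyl group on the alkene lies under the diene (endo), and the other approach is not told here.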